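A: Start at the reactant end, with `[C-:3]#[N+:8][CH2:5]C(=O)CC`, every bond as drawn. C5 is a methylene carbon with two hydrogens, and it stands between the carbonyl group and N8. An ethyl group sits on the other side of the carbonyl carbon. N8 carries a formal positive charge and is triply bonded to the terminal carbon C3, which carries a formal negative charge.

B: And the other end of the reaction?

A: There we have `CCC(=O)[CH2:5][C:3]#[N:8]`, an isomer of the reactant. The ethyl group, the carbonyl group and the methylene carbon are all still in place. C5 now holds C3, C3 is triply bonded to N8, and N8 is the terminal atom. The drawing carries no formal charges at this end. With labels, the whole reaction is `CCC(=O)[CH2:5][N+:8]#[C-:3]>>CCC(=O)[CH2:5][C:3]#[N:8]`.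

B: So the two-atom unit on C5 turns end for end. Which bonds have to change for that?

A: Two of them: C5-C3 forms and C5-N8 breaks. C3 and N8 stay joined in both structures.

B: Then several things are open. How high is the pass between these two structures? Where on the path does the transition state lie? Is there a stopping place on the way? And do C5-C3 and C5-N8 change together or one after the other?

A: We can walk the path and take them as they come. The conventions need fixing for that: the level is B3LYP-D3(BJ)/def2-SVP in the gas phase and the energies are given in electronic energy, unless something else is named; a barrier is counted from the minimum at the reactant end of the path. For the bonds, bond orders are Wiberg bond orders in the IAO basis and charges are IAO charges.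

B: Good. Which atoms do we watch on the way up?

A: Watch C5 with its two partners, C3 on one side and N8 on the other. 24% into the stretch of the path in which the bonds change, the electronic energy at B3LYP-D3(BJ)/def2-SVP in the gas phase stands at 30.9 kcal/mol above the minimum at the reactant end of the path; C5-C3 is 2.11 Å long (bond order 0.15), C5-N8 is 1.54 Å long (0.83).

B: Now go on to the top. Where is it, and how high?

A: Keep the same two bonds in view. The transition state comes at 63% of the stretch of the path in which the bonds change. Judged by how far the bond changes have come, the transition state is central. For the height of that saddle point, the calculation has a barrier in electronic energy above the minimum at the reactant end of the path at B3LYP-D3(BJ)/def2-SVP in the gas phase that comes to 46.0 kcal/mol. Beside it stands a barrier in electronic energy above the minimum at the reactant end of the path at ωB97M-V/def2-TZVP//B3LYP-D3(BJ)/def2-SVP in the gas phase that comes to 40.7 kcal/mol.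

B: What about a stopping place between the two ends?

A: The path runs in one stage.

B: That leaves the two bonds. Where does each one reach the midpoint of its change?

A: The forming bond comes up here: C5-C3 reaches half of its change at 61% of the stretch of the path in which the bonds change. Then take the breaking bond: C5-N8 reaches half of its change at 56% of that stretch.

B: Take me down the far side, then. What is there to see near the product end of the stretch?

A: Look at C5 again, now with the new partner bound and the old one leaving. 96% into the stretch of the path in which the bonds change, the electronic energy at B3LYP-D3(BJ)/def2-SVP in the gas phase stands at 24.2 kcal/mol above the minimum at the reactant end of the path; C5-C3 is 1.57 Å long (bond order 0.96), C5-N8 is 2.21 Å long (0.07).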